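Start with the drawing, as with any scheme: `CC[C:9](=[C:10]=[O:2])[C:1](C)=[O:7].C[C:5](C(F)(F)F)=[O:4]>>CC[C:9]1=[C:1](C)[O:7][C@:5](C)(C(F)(F)F)[O:4][C:10]1=[O:2]`. The step drawn here, read from left to right, is a [4+2] cycloaddition of an alpha-oxoketene with a carbonyl compound to a 1,3-dioxin-4-one.

In the first molecule, `CC[C:9](=[C:10]=[O:2])[C:1](C)=[O:7]`, the carbon C9 carries an ethyl group and is joined to two further carbons. One of them is the ketene carbon C10, double-bonded to C9 and to O2, and it bears no other group. The other is the ketone carbon C1, which bears a methyl group and the oxygen O7. The atoms O7, C1, C9 and C10 thus make a chain of four, with an oxygen at one end and the ketene carbon at the other. The second molecule, `C[C:5](=[O:4])C(F)(F)F`, is a ketone. Its carbonyl carbon C5 bears a methyl group and a trifluoromethyl group, and its oxygen is O4.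

Two new bonds form in this step, and each joins the chain of four to the second molecule. O7-C5 forms, tying the ketone oxygen of the first molecule to the carbonyl carbon of the second. C10-O4 forms, tying the ketene carbon to the oxygen of the second molecule. C5-O4 drops to a single bond. O7-C1 and C9-C10 each drop to a single bond as well, and C1-C9 rises to a double bond.

What is new in the product is a ring of six atoms with two oxygens in it. C5 is now a stereocentre, bearing O7, O4, its methyl group and its trifluoromethyl group. C10 bears O4 beside its carbonyl oxygen O2, and the new double bond carries the ethyl group on C9 and the methyl group on C1.

Barriers from the complex of the two partners, in electronic energy, in the gas phase, on geometries optimised at B3LYP-D3(BJ)/def2-SVP. Counted from the separated molecules this step's barrier at B3LYP-D3(BJ)/def2-SVP is 1.8 kcal/mol: the two first bind to a complex 9.4 kcal/mol below them, and it is from that complex that the climb to the saddle point starts; so the barriers here count from it. The depth of the complex is no sharp number here: in a double-zeta basis close partners borrow each other's basis functions, and that lowers both the complex and the transition state by a few kcal/mol against the separated molecules. Between B3LYP-D3(BJ)/def2-SVP and B3LYP-D3(BJ)/def2-TZVP this step's barrier moves by +0.5 kcal/mol: from 11.2 kcal/mol to 11.7 kcal/mol. That move has a median of +1.7 kcal/mol in its class (248 steps computed alike) and runs from +0.8 kcal/mol to +2.4 kcal/mol in eight of ten: this step lies under the lower end of that span. A next step of this class computed alike: its barrier at B3LYP-D3(BJ)/def2-SVP plus the class's median, give or take 0.9 kcal/mol, is what to expect at B3LYP-D3(BJ)/def2-TZVP: it held in eight of ten or more of these steps. On this step itself 11.2 kcal/mol with the median added gives 12.9 kcal/mol, 1.2 kcal/mol from the 11.7 kcal/mol at B3LYP-D3(BJ)/def2-TZVP: outside that allowance; without the median added the miss is 0.5 kcal/mol; this step is itself among the 248 steps counted.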